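Question: for the ring opening `CN1C[CH2:3][C:4](=O)[CH2:8]C1=O>>CN(C[CH3:3])C(=O)[CH:8]=[C:4]=O`, say how the bonds change along the path, where the transition state lies and how high the barrier is.

Start with the drawn structures. The reactant `CN1C[CH2:3][C:4](=O)[CH2:8]C1=O` is a six-membered ring that holds a nitrogen with a methyl group, an amide carbonyl next to that nitrogen, and a ketone carbonyl at C4. C8 is the ring carbon between the two carbonyl groups, and it carries H8. C3 is a methylene group bonded to C4 on one side and to the methylene group on nitrogen on the other. The product `[CH3:3]CN(C)C(=O)[CH:8]=[C:4]=O` is an open chain. In it C3 has become the methyl end of an ethyl group on nitrogen, and C4 and C8 make up a ketene unit attached to the amide carbonyl. Reading one structure against the other, C3-C4 breaks, C8-H8 breaks and C3-H8 forms, while C8-C4 rises to a double bond. The reacting atoms H8, C8, C4 and C3 form a ring of four atoms at the transition state.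

What would one expect from the structures alone? The forecaster reasoned that a hydrogen shift across four centres with a carbon-carbon bond cut in the same event should be costly. It reasoned that the two carbonyl groups beside C8 should ease the departure of H8, and that the amide carbonyl should steady the new ketene. It thought that the nitrogen lone pair could help to cut C3-C4 (probably a mistake, since that lone pair is tied up in the amide and separated from C3 by a saturated carbon), and that the ring would offer no relief on opening. Weighing these points, the forecaster expected a high barrier. For the sequence, the forecaster argued that C3 would become able to take up H8 only once C3-C4 had loosened, so C3-C4 was expected to change before C3-H8. The transition state was expected to be central, and the path was expected to run in one stage.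

Now the calculation. Two conventions come ahead of any number: energies are given in electronic energy at B3LYP-D3(BJ)/def2-SVP in the gas phase, unless something else is named, and a barrier is counted from the minimum at the reactant end of the path, and the bond orders are of Wiberg's kind, in the IAO basis.

On the way up, look at where H8 stands between C8 and C3 and at the length of the ring bond: at 26% of the stretch of the path in which the bonds change the electronic energy at B3LYP-D3(BJ)/def2-SVP in the gas phase is 63.3 kcal/mol above the minimum at the reactant end of the path, with C3-H8 at 1.86 Å (bond order 0.04), C8-H8 at 1.31 Å (0.63), C3-C4 at 1.79 Å (0.78). At the top of the path the calculation finds an 85.2 kcal/mol barrier in electronic energy above the minimum at the reactant end of the path at B3LYP-D3(BJ)/def2-SVP in the gas phase. A single-point energy on the same geometries yields an 88.3 kcal/mol barrier in electronic energy above the minimum at the reactant end of the path at ωB97M-V/def2-TZVP//B3LYP-D3(BJ)/def2-SVP in the gas phase. On the height, the blind forecast of 68.0 kcal/mol for the barrier in electronic energy above the minimum at the reactant end of the path at B3LYP-D3(BJ)/def2-SVP in the gas phase was 17.2 kcal/mol too low.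

Where is the top? The transition state lies at 43% of the stretch of the path in which the bonds change. The blind forecast that the transition state would be central holds: judged by how far the bond changes have come, the transition state is central.

Next, the sequence of the bond changes. C3-C4 reaches half of its change at 46% of the stretch of the path in which the bonds change, and C3-H8 reaches half of its change at 51% of that stretch. As to the two bonds at C3, the blind forecast that C3-C4 would change before C3-H8 along the path stays open: the calculation does not settle it.

The course of the path as a whole: the forecast that the path would run in one stage holds: the path runs in one stage.

Toward the product end, look once more at H8, now at C3, and at the gap between C3 and C4: at 95% of the stretch of the path in which the bonds change the electronic energy at B3LYP-D3(BJ)/def2-SVP in the gas phase is 45.9 kcal/mol above the minimum at the reactant end of the path, with C3-H8 at 1.10 Å (bond order 0.86), C8-H8 at 2.12 Å (0.01), C3-C4 at 2.28 Å (0.07).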